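In the reactant `[H]/[N:1]=[CH:7]/C(N)[C:5](C)([OH:4])[C:6](C)=O`, C5 is a tertiary carbinol carbon: it carries a methyl group, the hydroxyl oxygen O4 with its hydrogen H4, and the carbonyl carbon C6 of an acetyl group. Its remaining bond runs to a carbon bearing an amino group, and that carbon is also bonded to C7, the carbon of an imine whose nitrogen N1 bears one hydrogen. The product is `C[C:6](=O)[CH:7](C(N)[C:5](C)=[O:4])[NH2:1]`. The steps classed with this one are steps that start from one molecule, taken from a public data set and computed anew; they share one pattern of bonds with it: a carbon-carbon bond forms, a hydrogen-nitrogen bond forms, a carbon-carbon bond breaks, a hydrogen-oxygen bond breaks, a carbon-oxygen single bond becomes a double bond and a carbon-nitrogen double bond becomes a single bond. The class takes in which changing bonds share an atom and leaves out all else in a structure; in size the members go up to 10 non-hydrogen atoms.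

C5 and C7 are separated by the single amino-bearing carbon, and C7 itself bears one hydrogen. C6 is bonded to C5, to a methyl group and to its carbonyl oxygen. C5-C6 breaks and C7-C6 forms, which gives the acetyl carbon C6 a new partner, the imine carbon C7. O4-H4 breaks and N1-H4 forms, which places H4 on the imine nitrogen in exchange for its place on the hydroxyl oxygen. C5-O4 rises to a double bond, and C7-N1 drops to a single bond. At the saddle point, the reacting atoms C5, O4, H4, N1, C7 and C6 form a ring of six atoms. In the product, C7 bears the acetyl group, one hydrogen and an amino group made up of N1 and its two hydrogens, and C5 is a ketone carbon with O4 as its carbonyl oxygen. The new molecule is a diketone in which two adjacent carbons each carry an amino group and an acetyl group.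

The two barriers are taken from the minimum at the reactant end of the path; one level serves throughout, B3LYP-D3(BJ)/def2-SVP, for geometries and harmonic frequencies too; free energies are for an ideal gas at 1 atm, 298.15 K; in this class one molecule passes through the saddle point. A free energy of activation holds more than the electronic barrier: the changes in zero-point energy and thermal enthalpy, and the entropy change times minus the temperature. In electronic energy the barrier is 49.8 kcal/mol, in free energy 47.2 kcal/mol: this step's correction comes to -2.6 kcal/mol. 30 steps counted for the class: a median correction of -2.8 kcal/mol, four in five between -4.2 kcal/mol and -1.8 kcal/mol; this step's correction lies inside that range. For a further step of the class: its electronic barrier less 2.8 kcal/mol, margin 1.4 kcal/mol: enough in at least four of five counted steps. What the median correction gives here, 47.0 kcal/mol, misses the computed 47.2 kcal/mol by 0.2 kcal/mol: inside the margin.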